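`C/[N:9]=[N+:2](\C)[N-:5]C(=O)C(F)(F)F.CS[C:7]#[CH:1]>>CS[C:7]1=[CH:1][N:5](C(=O)C(F)(F)F)[N:2](C)[N:9]1C`

`CC[N-:5]/[N+:2](C)=[N:9]/C.CS[C:7]#[CH:1]>>CC[N:5]1[N:2](C)[N:9](C)[C:7](SC)=[CH:1]1`

The two reactions shown share their class: either one, taken from left to right as drawn, is a 1,3-dipolar cycloaddition of an azimine to an alkyne.

One group on one nitrogen separates the two structures: N5 carries a trifluoroacetyl group in the trifluoroacetyl member and an ethyl group in the ethyl member. The left-hand side of each reaction has two separate molecules. One is the azimine, a chain of three nitrogens, N9, N2 and N5, with a methyl group on N9 and another on N2. In that chain N9 is double-bonded to N2, N2 carries a formal plus charge and N5 a formal minus charge. The other molecule is the alkyne, whose C7 bears a sulfur with a methyl group and whose C1 bears a hydrogen. The right-hand side has one uncharged molecule, a five-membered ring of N5, N2, N9, C7 and C1. This ring has two bonds that the left-hand side lacks: N9-C7 and N5-C1. N9-N2 drops to a single bond, and C7-C1 drops to a double bond. The formal charges on N2 and N5 are gone. The changed group sits directly on N5, an atom whose bonds change, on both sides of the arrow. On the left-hand side, N5 is the end of the nitrogen chain; on the right-hand side, it is the ring nitrogen bonded to C1.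

Reaction energies are ranked with their signs, the more negative being the lower, and not ranked at 1.0 kcal/mol or less apart; structures are not part of the comparison: reactants and products are those optimised at B3LYP-D3(BJ)/def2-SVP for both levels; a reaction energy is, for both members, the difference between the separate, relaxed molecules of the two sides, left-hand side subtracted from right-hand side; neither the kind of energy nor the medium changes: each number is an electronic reaction energy in the gas phase.

For the reaction energy at B3LYP-D3(BJ)/def2-SVP the calculation returns -64.6 kcal/mol for the trifluoroacetyl member and -57.3 kcal/mol for the ethyl member: a difference of 7.3 kcal/mol, and the trifluoroacetyl member lies lower.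

Taken at ωB97M-V/def2-TZVP, the reaction energy is -61.3 kcal/mol in the trifluoroacetyl member's case and -56.4 kcal/mol in the ethyl member's; the difference comes to 4.9 kcal/mol, and the lower value belongs to the trifluoroacetyl member.

Run the ethyl member's reaction forwards and the trifluoroacetyl member's backwards, on paper: the energy of that exchange is the ethyl member's reaction energy less the trifluoroacetyl member's.

Putting ωB97M-V/def2-TZVP in place of B3LYP-D3(BJ)/def2-SVP shifts the trifluoroacetyl member's reaction energy by +3.3 kcal/mol and the ethyl member's by +0.9 kcal/mol: the difference goes from +7.3 kcal/mol to +4.9 kcal/mol, a change of 2.4 kcal/mol.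

For this class the count runs over 570 pairs, which draw on 377 reactions: the median sizes are 1.6 kcal/mol for the shift of a reaction energy and 1.1 kcal/mol for the change of a difference; in eight pairs out of ten the change stays at 2.0 kcal/mol or less; ranking is possible at B3LYP-D3(BJ)/def2-SVP for 447 pairs: at ωB97M-V/def2-TZVP the ranking comes out the same in 417, opposite in 1, too close to call in 29; this pair was itself counted.

In the case of one more pair from this class, take the difference at ωB97M-V/def2-TZVP to be its value at B3LYP-D3(BJ)/def2-SVP: within 2.0 kcal/mol of that value eight times out of ten; the ranking is kept in 417 of 447 ranked pairs; for a single reaction energy the median shift is 1.6 kcal/mol, above the difference's 1.1 kcal/mol yet under two times that; whether either level is right in itself, these counts do not say.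

The rule, applied to this pair, misses by 2.4 kcal/mol, outside the 2.0 kcal/mol allowed; at B3LYP-D3(BJ)/def2-SVP as at ωB97M-V/def2-TZVP, the lower reaction energy belongs to the trifluoroacetyl member.

How often such an estimate holds was counted on some computed cases of the class; for further cases it may hold less often.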